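`ON1C[NH:1][C:3](=[O:6])[CH:8]=[CH:5]1`

Four atoms do the work here: N1, C3, C8 and C5 make up the ring of reacting atoms at the transition state. To see where they sit, start from the reactant `ON1C[NH:1][C:3](=[O:6])[CH:8]=[CH:5]1`. It is a six-membered ring. N1 carries a hydrogen and is bonded to the carbonyl carbon C3, whose oxygen is O6. C3 is bonded to C8, and C8 is drawn with a double bond to C5. C5 in turn is attached to the ring nitrogen that bears the hydroxyl group, and a methylene group links that nitrogen back to N1.

The product is `ON1C[NH:1][CH:5]1[CH:8]=[C:3]=[O:6]`. Comparing the two drawings gives the bookkeeping. N1-C5 forms. N1-C3 breaks. C5-C8 drops to a single bond, and C3-C8 rises to a double bond. The result is a four-membered ring made of N1, the methylene carbon, the hydroxyl-bearing nitrogen and C5, with a ketene chain of C8, C3 and O6 hanging from C5. In plain terms, N1 lets go of the carbonyl carbon and moves across to the other end of the three-carbon unit.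

That leaves several things open which the drawings cannot tell. How high is the climb? Where along the way does the top lie? Does the move of N1 happen in one go, or is there a stop on the way? And where do the two bonds to N1 stand at different places on the path?

Two conventions are needed for what comes next. On energies, barriers are counted from the minimum at the reactant end of the path; unless something else is named they are given in electronic energy, in the gas phase, at B3LYP-D3(BJ)/def2-SVP. On bonding, the bond orders are of Wiberg's kind, in the IAO basis.

Begin at the reactant end and look at the distance from N1 to each of its two carbon partners: at 2% of the stretch of the path in which the bonds change the electronic energy at B3LYP-D3(BJ)/def2-SVP in the gas phase is 35.6 kcal/mol above the minimum at the reactant end of the path, with N1-C5 at 2.37 Å (bond order 0.01), N1-C3 at 1.44 Å (1.00).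

On the question of stops along the way, the calculation finds that the path has a single stage. As for the top, the transition state comes at 40% of the stretch of the path in which the bonds change, and judged by how far the bond changes have come, the transition state is central.

The two bonds to N1 each have their own mark on the path. For the new bond, N1-C5 reaches half of its change at 37% of the stretch of the path in which the bonds change. For the old amide bond, N1-C3 reaches half of its change at 61% of that stretch.

Now move past the top and look at the same two distances again, this time asking which carbon holds N1 there: at 75% of the stretch of the path in which the bonds change the electronic energy at B3LYP-D3(BJ)/def2-SVP in the gas phase is 62.5 kcal/mol above the minimum at the reactant end of the path, with N1-C5 at 1.50 Å (bond order 0.94), N1-C3 at 1.91 Å (0.36).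

What remains is the height of the climb itself. The path's own top corresponds to a barrier of 78.8 kcal/mol in electronic energy above the minimum at the reactant end of the path at B3LYP-D3(BJ)/def2-SVP in the gas phase. Energies recomputed on the same geometries lead to a barrier of 76.2 kcal/mol in electronic energy above the minimum at the reactant end of the path at ωB97M-V/def2-TZVP//B3LYP-D3(BJ)/def2-SVP in the gas phase.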